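What could the forecaster work from? To the forecaster the drawing was open: the structures, the bonds that change, the level and the medium. To the forecaster the calculation's numbers were closed, every energy and every length among them.

The reaction as drawn runs `Br/[CH:8]=[CH:5]/[CH:6]=[CH:1]/COC[CH:2]=[CH2:3]>>Br[C@H:8]1[CH2:3][C@@H:2]2COC[C@H:1]2[CH:6]=[CH:5]1`.

The step drawn here, read from left to right, is an intramolecular Diels-Alder reaction.

What does the drawing hold? Read the open chain from the bromine. C8 carries the bromine and is double-bonded to C5, C5 is joined by a single bond to C6, and C6 is double-bonded to C1. These four carbons are the diene. The partner is the vinyl group at the far end of the chain, with C2 double-bonded to the methylene end C3. From C1 to C2 runs a tether of three atoms: a methylene, the ether oxygen and a second methylene.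

Which bonds have to change? C1-C2 forms and C8-C3 forms. C6-C5 rises to a double bond, while C1-C6, C5-C8 and C2-C3 each drop to a single bond. The product holds a six-membered ring of carbons fused to a five-membered ring with the oxygen in it. The ring fusion at the saddle point under study is trans.

How high should the barrier be? The forecaster reasoned that a vinyl group without an activating group and a diene with only a weakly perturbing bromine would give poor electronic demand. It expected the tether to preorganise the reacting atoms. It expected the trans arrangement to force some twisting of the ether linkage. The forecaster concluded that the barrier should stand above that of a relaxed intramolecular cycloaddition.

How should the two new contacts compare? The forecaster expected them to be unequal. It reasoned that the short tether would hold C1 and C2 close, and that C1-C2 should be the shorter contact. The bromine on C8 was thought to stabilise developing radical or cationic character there, and that should leave C8-C3 noticeably longer.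

Where should the saddle point lie on the path? The forecaster pictured both forming bonds still stretched and the diene only partly rearranged. It concluded that the transition state should lie centrally between reactant and product.

Now the calculation takes over. It locates the saddle point, with a single imaginary frequency of 474i cm-1. For the energies, here the level is ωB97M-V/def2-TZVP//B3LYP-D3(BJ)/def2-SVP in the gas phase, energies are told in electronic energy and a barrier is measured from the minimum at the reactant end of the path, save where something else is named.

How high is the climb from the open chain? The climb comes out as a 21.6 kcal/mol barrier in electronic energy above the minimum at the reactant end of the path at ωB97M-V/def2-TZVP//B3LYP-D3(BJ)/def2-SVP in the gas phase. The blind forecast of 27.0 kcal/mol for the barrier in electronic energy above the minimum at the reactant end of the path at ωB97M-V/def2-TZVP//B3LYP-D3(BJ)/def2-SVP in the gas phase lies 5.4 kcal/mol over the calculated value. The step as a whole comes with a reaction energy that comes to -43.4 kcal/mol in electronic energy between the minima at the two ends of the path at ωB97M-V/def2-TZVP//B3LYP-D3(BJ)/def2-SVP in the gas phase.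

What do the two contacts measure? The optimised transition state has C1-C2 measuring 2.17 Å at the transition state. The forecast of 2.20 Å for C1-C2 is 0.03 Å longer than the calculated value and counts as a hit. The second contact in that structure is C8-C3 measuring 2.31 Å. The forecast of 2.38 Å for C8-C3 is 0.07 Å longer than the calculated value and counts as a hit. Set side by side, C1-C2 at the transition state, 2.17 Å, is shorter than C8-C3, 2.31 Å. The product structure has C1-C2 measuring 1.53 Å at the product end of the path and C8-C3 measuring 1.53 Å.

The remaining questions turn on electron counts between atoms: charges are IAO charges and bond orders are Wiberg bond orders in the IAO basis, at B3LYP-D3(BJ)/def2-SVP.

Are the two forming bonds in balance? The bond order of C1-C2 at the transition state, 0.35, and that of C8-C3, 0.34, are about the same. C1-C2 and C8-C3 are about equally far along at the transition state, with a synchronicity of 0.97 at the transition state.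

What has happened meanwhile in the old chain? The optimised structure has a bond order of 1.38 for C6-C5 at the transition state, a bond order of 1.46 for C1-C6 and a bond order of 1.50 for C5-C8. The bond of the vinyl group stands at a bond order of 1.52 for C2-C3.

How far along the path, then, is the saddle point? C1-C2 has covered 36% of the way to its product bond order, and C8-C3 has covered 34% of the way to its product bond order. The two forming bonds have made 35% of their change in bond order on average. Along the path the bonds change in one stage. The blind forecast that the transition state would be central does not hold: the saddle point is early.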